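A forecaster given this step saw the structures, the bonds that change, the level, the medium and the question, and it saw no number of the calculation. The reaction as drawn is `Br[C:2]([CH:5]=[CH2:1])=[CH2:3].O=C[C:8](F)=[CH2:6]>>O=C[C@:8]1(F)[CH2:1][CH:5]=[C:2](Br)[CH2:3][CH2:6]1`. The step drawn here, read from left to right, is a Diels-Alder reaction. Partner A is `[CH2:1]=[CH:5][C:2](=[CH2:3])Br`, which bears C1, C2, C3 and C5, and partner B is `[CH2:6]=[C:8](F)C=O`, which bears C6 and C8.

The drawing alone already tells a good deal. Partner A is a chain of four carbons in the order C1, C5, C2, C3, with double bonds at C1-C5 and C2-C3 and with bromine on C2. C1 and C3 are its two methylene ends. Partner B has its double bond at C8-C6, where C8 bears the fluorine and the formyl group and C6 is a methylene end. Two bonds form, C1-C8 and C3-C6, and they close a six-membered ring. C1 and C6 become the two ring neighbours of C8. In the product C5-C2 rises to a double bond, while C1-C5, C2-C3 and C8-C6 each drop to a single bond. What the drawing leaves open is how high the pass lies and how far each new bond has come when the system crosses it.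

The forecaster reasoned that conjugation with the formyl group would make partner B electron-poor. It expected C8 to have a small coefficient in the accepting orbital, so C1-C8 should lag. The forecaster expected the unsubstituted end C6 to take the attack of C3 most easily, so C3-C6 should be the advanced bond. The forecaster pictured C1-C8 as the longer of the two forming bonds and as scarcely begun. Bromine on C2 should withdraw mildly by induction and slow partner A slightly, and the double substitution at C8 should add to the cost of forming C1-C8. The forecaster inferred a value for the barrier from these effects. The forecaster concluded that the transition state should be early because the bonds should be long and one scarcely formed.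

Now to the calculation, and to its terms. The setting, unless another is named: electronic energy, ωB97M-V/def2-TZVP//B3LYP-D3(BJ)/def2-SVP, the gas phase, with a barrier measured from the separated molecules. The saddle point treated here is exo with respect to the formyl group and s-cis, and its reacting atoms form a ring of six atoms. It carries a single imaginary frequency of 466i cm-1. The path has a single stage. The step as a whole comes with a reaction energy that comes to -50.7 kcal/mol between the separate, relaxed molecules of the two sides, in electronic energy at ωB97M-V/def2-TZVP//B3LYP-D3(BJ)/def2-SVP in the gas phase.

The frontier orbitals of the separated partners are the next matter. On one side stand the HOMO of partner A at -6.8 eV at B3LYP-D3(BJ)/def2-SVP and the LUMO of partner A at -1.3 eV at B3LYP-D3(BJ)/def2-SVP. On the other stand the HOMO of partner B at -7.7 eV at B3LYP-D3(BJ)/def2-SVP and the LUMO of partner B at -2.3 eV at B3LYP-D3(BJ)/def2-SVP. Across the two partners, the gap from the HOMO of partner A to the LUMO of partner B at B3LYP-D3(BJ)/def2-SVP, 4.4 eV, is smaller than the gap from the HOMO of partner B to the LUMO of partner A at B3LYP-D3(BJ)/def2-SVP, 6.4 eV.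

Bringing the two partners into their saddle-point shapes has a price. Here the electronic distortion energy of partner A at B3LYP-D3(BJ)/def2-SVP in the gas phase, 16.7 kcal/mol, is larger than that of partner B, 9.1 kcal/mol. Against that price stands an electronic interaction energy of -16.2 kcal/mol between the two distorted partners at the transition state at B3LYP-D3(BJ)/def2-SVP in the gas phase.

How high, then, is the pass? Keeping the structures of the saddle point and of the minima on both sides as B3LYP-D3(BJ)/def2-SVP gave them, the barrier in electronic energy above the separated molecules in the gas phase is 9.6 kcal/mol at B3LYP-D3(BJ)/def2-SVP, 16.8 kcal/mol at B3LYP/6-31G(d), 12.8 kcal/mol at B3LYP-D3(BJ)/def2-TZVP, 7.9 kcal/mol at PBE0-D3(BJ)/def2-SVP and 17.4 kcal/mol at ωB97M-V/def2-TZVP. The blind forecast of 19.0 kcal/mol for the barrier in electronic energy above the separated molecules at ωB97M-V/def2-TZVP//B3LYP-D3(BJ)/def2-SVP in the gas phase proved 1.6 kcal/mol too high, which counts as a hit.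

The forming bonds are the next question, and the finished ring gives the yardstick, with C1-C8 at 1.53 Å at the product end of the path and C3-C6 at 1.53 Å. At the saddle point the optimised structure has C1-C8 at 2.63 Å at the transition state. The forecast of 2.55 Å for C1-C8 proved 0.08 Å too short, which counts as a hit. The second new bond stands with C3-C6 at 2.04 Å. The forecast of 2.05 Å for C3-C6 proved 0.01 Å too long, which counts as a hit.

Lengths are one measure of progress, and electron sharing is another. Bond orders are Wiberg bond orders in the IAO basis and charges are IAO charges, at B3LYP-D3(BJ)/def2-SVP. The saddle point shows C1-C8 with a bond order of 0.18 at the transition state and C3-C6 with a bond order of 0.47. In the old framework of partner A it shows C5-C2 with a bond order of 1.31, C1-C5 with a bond order of 1.62 and C2-C3 with a bond order of 1.43. The old double bond of partner B stands at C8-C6 with a bond order of 1.41. Charge has moved as well: partner A has given up 0.11 e of charge at the transition state, and partner B has taken up 0.11 e of charge at the transition state.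

Measured against the product, C1-C8 has covered 18% of the way to its product bond order at the transition state, and C3-C6 has covered 47% of the way to its product bond order. On average the two forming bonds stand at 33% of their change in bond order. The structure has a synchronicity of 0.56 at the transition state. Along the path C3-C6 changes before C1-C8. The blind forecast that the transition state would be early holds: the saddle point is early.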